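In `C=[N:9][N@H+:7]([O-:3])[C:6](N)=O` the nitrogen N7 carries four partners: a hydrogen, the oxide oxygen O3, the imine nitrogen N9 and the carbonyl carbon C6. N7 is drawn with a positive formal charge and O3 with a negative one. C6 belongs to a carbamoyl group, with its own carbonyl oxygen and an amino group. N9 is doubly bonded to a terminal methylene carbon.

Which bonds must change to reach `C=[N:9][NH:7][O:3][C:6](N)=O`? There the carbamoyl group sits on oxygen and both formal charges are gone. The bond C6-O3 forms and the bond N7-C6 breaks, while N7 keeps its hydrogen, O3 and N9.

What does the saddle point look like? The carbamoyl carbon moves from N7 to the neighbouring O3, and at the saddle point the reacting atoms O3, C6 and N7 form a ring of three atoms. The saddle point and the minima on both sides of it were optimised at B3LYP-D3(BJ)/def2-SVP in the gas phase.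

How are the energies to be read? One convention applies throughout: unless something else is named, an energy here is an electronic energy at B3LYP-D3(BJ)/def2-SVP in the gas phase, and a barrier is counted from the minimum at the reactant end of the path.

How high is the barrier at the level of the geometries, and where does the product lie? For the climb the calculation finds a 31.0 kcal/mol barrier in electronic energy above the minimum at the reactant end of the path at B3LYP-D3(BJ)/def2-SVP in the gas phase. Across the whole step it gives a reaction energy of -15.8 kcal/mol in electronic energy between the minima at the two ends of the path at B3LYP-D3(BJ)/def2-SVP in the gas phase.

What comes out of a single point with the same basis set and the dispersion term left off? The migration then has a 30.1 kcal/mol barrier in electronic energy above the minimum at the reactant end of the path at B3LYP/def2-SVP//B3LYP-D3(BJ)/def2-SVP in the gas phase. Set against the starting level, going from B3LYP-D3(BJ)/def2-SVP to B3LYP/def2-SVP//B3LYP-D3(BJ)/def2-SVP, in electronic energy in the gas phase, moves the barrier, counted from the minimum at the reactant end of the path, by 0.9 kcal/mol, which counts as about the same. The computed step energy is a reaction energy of -17.7 kcal/mol in electronic energy between the minima at the two ends of the path at B3LYP/def2-SVP//B3LYP-D3(BJ)/def2-SVP in the gas phase.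

And the third level, which differs in both parts of its name? Here the single points yield a 27.4 kcal/mol barrier in electronic energy above the minimum at the reactant end of the path at M06-2X/def2-TZVP//B3LYP-D3(BJ)/def2-SVP in the gas phase, along with a reaction energy of -17.0 kcal/mol in electronic energy between the minima at the two ends of the path at M06-2X/def2-TZVP//B3LYP-D3(BJ)/def2-SVP in the gas phase. As for the shift, going from B3LYP-D3(BJ)/def2-SVP to M06-2X/def2-TZVP//B3LYP-D3(BJ)/def2-SVP, in electronic energy in the gas phase, lowers the barrier, counted from the minimum at the reactant end of the path, by 3.6 kcal/mol.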